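I start with what the forecaster had in hand. It had the two drawn structures, the bonds that change, the level and the medium. It had no energy, no length, no bond order. I keep to the same footing for now.

I read the drawing. Partner A is `Cl[C:7]1=[CH:4]CC[CH:1]=[CH:9]1`, which bears C1, C4, C7 and C9, and partner B is `[CH2:5]=[O:6]`, which bears C5 and O6. The whole step is `Cl[C:7]1=[CH:4]CC[CH:1]=[CH:9]1.[CH2:5]=[O:6]>>Cl[C:7]1=[CH:9][C@H:1]2CC[C@@H:4]1[CH2:5][O:6]2`. Partner A is a six-membered carbon ring. Two double bonds sit in it, and two methylene groups close it on the other side. The chlorine stands on C7. C7 is joined to C4 and to C9. C9 is joined to C1. Partner B has a single carbon-oxygen double bond, C5-O6.

Now the changes. C4-C5 forms. C1-O6 forms. C7-C9 rises to a double bond. C4-C7 drops to a single bond. C9-C1 drops to a single bond. C5-O6 drops to a single bond. The product `ClC1=C[C@H]2CC[C@@H]1CO2` is bicyclic, with the oxygen in a bridge.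

Next, the forecast. The forecaster reasoned that the ring already fixes the two double bonds in the arrangement needed for the addition. It expected the chlorine to push the barrier neither way by much. The forecaster thought that the carbonyl partner, having no acid to help it, should cost more than an all-carbon partner would. From this it guessed its barrier.

On the geometry, the forecaster reasoned that the carbonyl carbon is the electrophilic end and should bond to its ring carbon sooner. It therefore expected the new carbon-carbon contact to be the shorter of the two. The oxygen should trail, the forecaster argued, since it is the more electronegative atom and would make the weaker bond, though that last premise is mistaken: a carbon-oxygen single bond is typically about as strong as a carbon-carbon one. On the position, the forecaster judged that a moderately exothermic step with a middling barrier should have its saddle point midway, and it guessed central.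

Now I let the numbers in, one at a time. I begin with the geometry at the saddle point. The optimised structure has a C4-C5 distance of 2.01 Å at the transition state. On that carbon-carbon contact, the forecast of 2.05 Å for C4-C5 came out 0.04 Å too long, which counts as a hit. I move on to the oxygen end, where the same structure shows a C1-O6 distance of 2.13 Å. The forecast of 2.25 Å for C1-O6 came out 0.12 Å too long, which counts as a hit.

I check that this is a proper saddle point. The vibrational analysis yields a single imaginary frequency of 518i cm-1.

Energy comes next, and I need a convention before I quote one. Here barriers are counted from the separated molecules; unless something else is named they are given in electronic energy, in the gas phase, at ωB97M-V/def2-TZVP//B3LYP-D3(BJ)/def2-SVP. With that fixed, the calculation finds a barrier of 19.1 kcal/mol in electronic energy above the separated molecules at ωB97M-V/def2-TZVP//B3LYP-D3(BJ)/def2-SVP in the gas phase. As to the height, the blind forecast of 26.0 kcal/mol for the barrier in electronic energy above the separated molecules at ωB97M-V/def2-TZVP//B3LYP-D3(BJ)/def2-SVP in the gas phase came out 6.9 kcal/mol too high.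

I also want the other side of the step. The computed result is a reaction energy in electronic energy between the separate, relaxed molecules of the two sides at ωB97M-V/def2-TZVP//B3LYP-D3(BJ)/def2-SVP in the gas phase that comes to -25.3 kcal/mol.

One question is left: how far have the new bonds come at the saddle point? I need a measure for that. In what comes next, by bond order is meant the Wiberg bond order in the IAO basis, by charge the IAO charge, at B3LYP-D3(BJ)/def2-SVP. By that measure, C4-C5 stands at 49% of its change in bond order at the transition state. At the oxygen end, C1-O6 stands at 30% of its change in bond order. I take the mean as well: on average the two forming bonds stand at 39% of their change in bond order. Regarding where the saddle point lies on the path, the blind forecast that the transition state would be central does not hold: this is an early transition state.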